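`Fc1ccc([N:9]=[N+:7]=[N-:2])cc1.C/[CH:5]=[CH:1]\OC(F)(F)F`

Two bonds have to be made here, N9-C5 and N2-C1, and no bond is drawn as broken outright; you can read that off the reaction as drawn: `Fc1ccc([N:9]=[N+:7]=[N-:2])cc1.C/[CH:5]=[CH:1]\OC(F)(F)F>>C[C@@H:5]1[N:9](c2ccc(F)cc2)[N:7]=[N:2][C@@H:1]1OC(F)(F)F`. Take the left side atom by atom. In the azide, N9 carries the fluorinated benzene ring, N7 is the central nitrogen with the formal positive charge, and N2 is the terminal nitrogen with the formal negative charge. In the alkene partner, C5 carries the methyl group, C1 carries the trifluoromethoxy group through its oxygen, and the two carbons are joined by a double bond.

Now take the right side. N9 keeps its benzene ring and is bonded to C5, N2 is bonded to C1, and C5 and C1 stay joined to each other. You are looking at a product with a ring of five atoms, three nitrogens in a row and two carbons. As drawn, N9-N7 drops to a single bond and C5-C1 drops to a single bond. The formal charges on N7 and N2 are gone, and N7 and N2 are joined by a double bond on the right side. As drawn, from left to right, this step is a 1,3-dipolar cycloaddition of an azide to an alkene.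

Three things are open now, and you will meet each as a question on the way. Before we walk the path, you need the ground rules. What follows is electronic energy at B3LYP-D3(BJ)/def2-SVP in the gas phase, with each barrier counted from the complex of the two partners, wherever nothing else is named. Charges are IAO charges and bond orders are Wiberg bond orders in the IAO basis.

Start the walk with N9-C5 and N2-C1: 27% of the way along the stretch of the path in which the bonds change, the electronic energy at B3LYP-D3(BJ)/def2-SVP in the gas phase lies 21.5 kcal/mol above the complex of the two partners; N9-C5 measures 2.32 Å (bond order 0.17), N2-C1 measures 2.27 Å (0.20). Where does the transition state lie? The transition state lies at 42% of the stretch of the path in which the bonds change. How high is the barrier there? The calculation gives a 23.8 kcal/mol barrier at B3LYP-D3(BJ)/def2-SVP in the gas phase, in electronic energy, above the complex of the two partners. Beside it stands a 27.8 kcal/mol barrier at ωB97M-V/def2-TZVP//B3LYP-D3(BJ)/def2-SVP in the gas phase, in electronic energy, above the complex of the two partners. How far have the two forming bonds come at that point? The two forming bonds have made 35% of their change in bond order at the transition state, on average: by that measure (under 40% early, over 60% late) it is early; where it lies on the way, in per cent of the stretch, is another measure.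

Return to N9-C5 and N2-C1: 76% of the way along the stretch of the path in which the bonds change, the electronic energy at B3LYP-D3(BJ)/def2-SVP in the gas phase lies 9.9 kcal/mol above the complex of the two partners; N9-C5 measures 1.87 Å (bond order 0.68), N2-C1 measures 1.71 Å (0.80). The point at 76% of that stretch is not the path's end: its energy stands 27.8 kcal/mol above the minimum at the product end of the path. Across the step you get a reaction energy of -17.9 kcal/mol at B3LYP-D3(BJ)/def2-SVP in the gas phase, in electronic energy, between the minima at the two ends of the path.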